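The forecaster had the drawn structures and the list of bonds that change; it had no energy, no length and no charge from the calculation. The case deserves a close reading from the drawing outward, and the drawing comes before any number. The reaction as drawn is `Cl/[CH:8]=[CH:4]/[CH:7]=[CH2:3].C[C:9](C=O)=[CH2:6]>>C[C@:9]1(C=O)[C@H:8](Cl)[CH:4]=[CH:7][CH2:3][CH2:6]1`. As drawn, from left to right, this step is a Diels-Alder reaction. Partner A is `[CH2:3]=[CH:7]/[CH:4]=[CH:8]/Cl`, which bears C3, C4, C7 and C8, and partner B is `[CH2:6]=[C:9](C)C=O`, which bears C6 and C9. Two bonds form, C3-C6 and C8-C9. C7-C4 rises to a double bond, while C3-C7, C4-C8 and C6-C9 each drop to a single bond. The product is a ring of six carbons, in the sequence C3, C6, C9, C8, C4 and C7. Chlorine stands on C8, and C9 carries a methyl group and the formyl group. The saddle point in question is exo, with the formyl group as reference, and s-cis.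

The forecaster reasoned that the formyl group on C9 would withdraw electron density and leave C6 electron-poor. It thought the chlorine on C8 would act as a donor and enrich C3. C3 and C6 should therefore be well matched and should approach closely. The forecaster expected C8-C9 to stay well apart because of repulsion from the groups on C9 and a weaker electronic match. It reasoned that the methyl group on C9 and the entropy cost of joining two molecules would add to the barrier. It concluded that long forming bonds and a diene with little distortion should place the transition state early.

The optimised saddle point comes next, beginning with the bond between the two methylene ends. The structure has a C3-C6 distance of 2.03 Å at the transition state. The forecast of 2.10 Å for C3-C6 proved 0.07 Å too long, which counts as a hit. At the other end of the new ring, the same structure has a C8-C9 distance of 2.67 Å. The forecast of 2.50 Å for C8-C9 proved 0.17 Å too short. As a yardstick, the path closes with a C3-C6 distance of 1.54 Å at the product end of the path and a C8-C9 distance of 1.56 Å.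

Distances alone leave open how much bonding has developed at the saddle point. By bond order is meant the Wiberg bond order in the IAO basis, by charge the IAO charge, at B3LYP-D3(BJ)/def2-SVP. The calculation assigns a bond order of 0.48 for C3-C6 at the transition state and a bond order of 0.18 for C8-C9. Set against the two ends of the path, C3-C6 has made 48% of its change in bond order, and C8-C9 has made 19% of its change in bond order. On average the two forming bonds stand at 33% of their change in bond order. The blind forecast that the transition state would be early holds: the transition state is early. Along the path C3-C6 changes before C8-C9, and the path has a single stage. Within the four-carbon chain, the saddle point has a bond order of 1.35 for C7-C4 at the transition state, a bond order of 1.43 for C3-C7 and a bond order of 1.55 for C4-C8. The remaining carbon pair of the ring shows a bond order of 1.41 for C6-C9. Between the partners, partner A has given up 0.09 e of charge at the transition state, and partner B has taken up 0.09 e of charge at the transition state.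

That leaves the energies, and a convention has to be fixed for them. Energies are given in free energy (low modes after Grimme, 1 M) at M06-2X/def2-TZVP//B3LYP-D3(BJ)/def2-SVP in the gas phase and a barrier is counted from the separated molecules, unless something else is named. Bending each partner into its saddle-point form has a price. The electronic distortion energy of partner A at B3LYP-D3(BJ)/def2-SVP in the gas phase, 16.4 kcal/mol, is larger than that of partner B, 13.2 kcal/mol. Opposite that price stands an electronic interaction energy of -18.7 kcal/mol between the two distorted partners at the transition state at B3LYP-D3(BJ)/def2-SVP in the gas phase. For the saddle point itself, the calculation reports a 10.8 kcal/mol barrier in electronic energy above the separated molecules at B3LYP-D3(BJ)/def2-SVP in the gas phase. Two continuum media offer a further look at the climb. The barrier, counted from the separated molecules, moves by 0.3 kcal/mol on the way from the gas phase into the SMD (solvation model based on density) continuum model of toluene, at B3LYP-D3(BJ)/def2-SVP, in electronic energy: the two values count as about the same. The barrier, counted from the separated molecules, moves by 0.3 kcal/mol on the way from the gas phase into the SMD (solvation model based on density) continuum model of acetonitrile, at B3LYP-D3(BJ)/def2-SVP, in electronic energy: the two values count as about the same. The overall step carries a -23.2 kcal/mol reaction energy in free energy (low modes after Grimme, 1 M) between the separate, relaxed molecules of the two sides at M06-2X/def2-TZVP//B3LYP-D3(BJ)/def2-SVP in the gas phase. The free-energy climb remains, and it is given across several functionals. One set of structures, the saddle point and the minima on both sides as optimised at B3LYP-D3(BJ)/def2-SVP, gives a barrier in free energy (low modes after Grimme, 1 M) above the separated molecules in the gas phase of 24.5 kcal/mol at B3LYP-D3(BJ)/def2-SVP, 24.6 kcal/mol at B3LYP-D3(BJ)/6-31G(d), 22.9 kcal/mol at PBE0-D3(BJ)/def2-SVP, 32.9 kcal/mol at ωB97X-D/def2-TZVP and 31.4 kcal/mol at M06-2X/def2-TZVP. The blind forecast of 30.5 kcal/mol for the barrier in free energy (low modes after Grimme, 1 M) above the separated molecules at M06-2X/def2-TZVP//B3LYP-D3(BJ)/def2-SVP in the gas phase proved 0.9 kcal/mol too low, which counts as a hit.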